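`C/[C:6](=[N:4]\c1ccc(Br)cc1)[O:8][c:3]1ccccc1`

A methyl group, an oxygen and a nitrogen sit on C6 in `C/[C:6](=[N:4]\c1ccc(Br)cc1)[O:8][c:3]1ccccc1>>C[C:6]([N:4](c1ccc(Br)cc1)[c:3]1ccccc1)=[O:8]`. The step drawn here, read from left to right, is a Chapman rearrangement.

What is the molecule on the left? It is an aryl imidate, neutral and with two six-membered aromatic rings. C6 carries the methyl group, a double bond to N4 and a single bond to O8. O8 links C6 to C3, a ring carbon of an unsubstituted phenyl ring. N4 has two neighbours: C6 and a ring carbon of the second ring, which bears a bromine para to the nitrogen.

What is the molecule on the right? It is an acetamide, an isomer of the molecule on the left, also neutral. C6 carries the methyl group, a double bond to O8 and a single bond to N4, and these atoms make up the amide group. O8 has C6 as its sole neighbour. N4 has three carbon neighbours: C6, C3 of the unsubstituted phenyl ring, and the ring carbon of the bromophenyl ring.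

Which bonds are new and which are gone? C3-N4 is the new bond on the product side, and C3-O8 is gone. C3 thus changes its partner between two atoms that are both attached to C6.

What happens between C6 and those two atoms? O8-C6 rises to a double bond, and C6-N4 drops to a single bond.

Both levels are run on one set of geometries, from B3LYP-D3(BJ)/def2-SVP; all energies are electronic energies in the gas phase; a reaction energy is the difference between the reactant and the product, each at its lowest located minimum. This step's reaction energy is -12.5 kcal/mol at B3LYP/def2-SVP and -16.0 kcal/mol at B3LYP-D3(BJ)/def2-SVP: the reaction energy shifts by -3.5 kcal/mol. Over 151 counted steps of this class, shifts run from -3.4 kcal/mol to -1.7 kcal/mol in eight cases of ten, with a median of -2.4 kcal/mol; this step, one of those counted, lies under that span. For a further step in this class, the class's rule gives its reaction energy at B3LYP-D3(BJ)/def2-SVP as the one at B3LYP/def2-SVP less 2.4 kcal/mol; the margin is 1.0 kcal/mol, as far as that span reaches from the median; the margin is on the shift between the two levels alone, not on how accurate either level is. For this step the rule yields -12.5 kcal/mol less 2.4 kcal/mol, that is -14.9 kcal/mol; the calculation at B3LYP-D3(BJ)/def2-SVP has -16.0 kcal/mol, 1.1 kcal/mol away, outside the margin.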